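`CO[B:8](OC)[C@@H:3]1[CH:1]=[CH:2][C:9](C(C)C)=[CH:6]1`

Two methoxy groups sit on boron B8, and B8 sits on the ring carbon C3 in `CO[B:8](OC)[C@@H:3]1[CH:1]=[CH:2][C:9](C(C)C)=[CH:6]1>>CO[B:8](OC)[C@H:1]1[CH:3]=[CH:6][C:9](C(C)C)=[CH:2]1`. The ring has five carbons. C3 has C1 and C6 as its ring neighbours, and each of C1, C2 and C6 carries one hydrogen. On the left side C1 is doubly bonded to C2 and C6 is doubly bonded to C9. The isopropyl group stands on C9, which is bonded to neither C1 nor C3. On the right side B8 stands on C1, with C3 doubly bonded to C6 and C2 doubly bonded to C9. So B8-C1 forms and B8-C3 breaks. C1-C2 and C9-C6 each drop to a single bond, while C3-C6 and C2-C9 each rise to a double bond.

The step drawn here, read from left to right, is a [1,5]-sigmatropic shift of a boryl group around a cyclopentadiene ring. The two sides of this step are mirror images of one molecule, which a drawing without stereo marks does not show: the step is degenerate.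

The forecaster reasoned that lone pairs on the two methoxy groups would damp the empty orbital on boron. That damping should raise the barrier to a moderate height. The forecaster pictured boron bound to both ring carbons at once at the transition state. The forecaster judged the two sides to be mirror-related and nearly equal in energy. A symmetric step of this sort should have its transition state midway along the path. The forecaster expected the breaking bond and the forming bond to change together, in a single stage with no intermediate.

Energies and bond orders now enter the account. Barriers are counted from the minimum at the reactant end of the path; unless something else is named they are given in electronic energy, in the gas phase, at B3LYP-D3(BJ)/def2-SVP. The charges are IAO charges and the bond orders are of Wiberg's kind, in the IAO basis.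

On the climb, where do B8-C1 and B8-C3 stand? At 25% of the stretch of the path in which the bonds change the electronic energy at B3LYP-D3(BJ)/def2-SVP in the gas phase is 7.5 kcal/mol above the minimum at the reactant end of the path, with B8-C1 at 2.15 Å (bond order 0.16), B8-C3 at 1.63 Å (0.80).

Where does the transition state lie? The transition state lies at 49% of the stretch of the path in which the bonds change. The blind forecast that the transition state would be central holds: the two forming and breaking bonds have made 49% of their change in bond order at the transition state, on average: by that measure (under 40% early, over 60% late) it is central; where it lies on the way, in per cent of the stretch, is another measure.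

How high does the transition state stand? The calculation gives a barrier in electronic energy above the minimum at the reactant end of the path at ωB97M-V/def2-TZVP//B3LYP-D3(BJ)/def2-SVP in the gas phase that comes to 14.2 kcal/mol. The path's own energies give a barrier in electronic energy above the minimum at the reactant end of the path at B3LYP-D3(BJ)/def2-SVP in the gas phase that comes to 13.7 kcal/mol. The blind forecast of 16.0 kcal/mol for the barrier in electronic energy above the minimum at the reactant end of the path at B3LYP-D3(BJ)/def2-SVP in the gas phase was 2.3 kcal/mol too high.

On the sequence of the two bonds: the blind forecast that the two bonds would change together along the path is left without a verdict here.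

And how many stages does the path have? The forecast that the path would run in one stage holds: the path has a single stage.

Past the transition state, turn again to B8-C1 and B8-C3. At 97% of the stretch of the path in which the bonds change the electronic energy at B3LYP-D3(BJ)/def2-SVP in the gas phase is 2.6 kcal/mol above the minimum at the reactant end of the path, with B8-C1 at 1.61 Å (bond order 0.84), B8-C3 at 2.33 Å (0.09).

At 97% of that stretch the path is not yet at its end: the energy there lies 2.6 kcal/mol above the minimum at the product end of the path. The step has a reaction energy of 0.0 kcal/mol in electronic energy between the minima at the two ends of the path at B3LYP-D3(BJ)/def2-SVP in the gas phase.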